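Problem. A hexenal with a quaternary carbon next to its formyl group is drawn as rearranging in one step into a cyclopropane that carries the formyl group on a side chain: `C/[CH:1]=[CH:6]\C[C:5](C)(C)[CH:3]=O>>C[C@@H:1]([CH:3]=O)[C@@H:6]1C[C:5]1(C)C`. What barrier and what reaction energy does the calculation give for this step? The convention for the answer: unless something else is named, an energy here is an electronic energy at B3LYP-D3/TZVP in the gas phase, and a barrier is counted from the reactant as the data set optimised it on its own. Bond orders and charges are ours, at B3LYP-D3(BJ)/def2-SVP on the geometries of the RGD1 data set; the energies are that set's own, at B3LYP-D3/TZVP; the set assigned the saddle point to this reaction with a trained classifier, and it reports no path followed from it at a DFT level.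

Solution. Read the two drawings side by side. In the reactant, C5 is the quaternary carbon: it bears two methyl groups, the formyl carbon C3 and a methylene group, and that methylene group is bonded to the alkene carbon C6. C6 is doubly bonded to C1, which carries the terminal methyl group. In the product, C5, the methylene carbon and C6 make up a three-membered ring, and C3 sits on C1. So three bonds are redrawn. C5-C3 breaks. C3-C1 forms. C5-C6 forms, and this closes the cyclopropane. The alkene bond C6-C1 drops to a single bond. The four reacting atoms C5, C3, C1 and C6 form a ring of four atoms at the transition state.

How high is the climb? The forecaster reasoned that a thermal shift of this kind in a closed-shell molecule is electronically poorly matched, so the barrier should be high. It thought that the migrating formyl carbon could give the transition state no strong help. The forecaster argued that the two methyl groups on C5 should ease the cleavage somewhat, and that radical or cationic character developing at C5 would be stabilised by its tertiary surroundings. The forecaster judged that the short tether would keep the arrangement compact.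

For this step the calculation gives a 69.1 kcal/mol barrier in electronic energy at B3LYP-D3/TZVP in the gas phase (above the reactant as the data set optimised it on its own). On the height of the climb: the blind forecast of 46.0 kcal/mol for the barrier in electronic energy at B3LYP-D3/TZVP in the gas phase (above the reactant as the data set optimised it on its own) lies 23.1 kcal/mol under the calculated value.

What does the four-atom ring look like at the saddle point? The forecaster pictured both new bonds as still long there. It reasoned that the tether should keep C5 and C6 close, while the formyl carbon would still be drifting over the alkene, so that the bond from C3 to C1 should be the longer of the two.

The calculated saddle point shows lengths of 2.05 Å for C5-C6 and 1.75 Å for C3-C1 and 2.04 Å for C5-C3 at the transition state. On the ring-closing bond: the forecast of 2.15 Å for C5-C6 is 0.10 Å longer than the calculated value and counts as a hit. On the bond to the formyl carbon: the forecast of 2.25 Å for C3-C1 is 0.50 Å longer than the calculated value.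

How far has each bond changed? A word on the measure: bond orders are Wiberg bond orders in the IAO basis and charges are IAO charges, at B3LYP-D3(BJ)/def2-SVP on the data set's geometries. On the two new bonds: C5-C6 has made 26% of its change in bond order at the transition state, and C3-C1 has made 62% of its change in bond order. For the bond that is given up, C5-C3 has made 52% of its change in bond order. The alkene bond shows a bond order of 1.20 for C6-C1. Comparing the two new bonds directly, at the transition state, C5-C6 is less advanced than C3-C1. On the average, the three forming and breaking bonds have made 47% of their change in bond order on average at the transition state, and the saddle point is central.

Is charge built up in the ring of reacting atoms? The calculation gives a charge of 0.20 e on C3 at the transition state and a charge of -0.16 e on C1. The two carbons of the ring-closing bond carry a charge of 0.01 e on C5 and a charge of 0.01 e on C6.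

What is left is the balance between the two sides. The calculation gives a reaction energy in electronic energy at B3LYP-D3/TZVP in the gas phase (between the molecules of the two sides, each as the data set optimised it on its own) that comes to 7.0 kcal/mol. For the way back from the cyclopropane it gives a reverse barrier of 62.1 kcal/mol in electronic energy at B3LYP-D3/TZVP in the gas phase (above the product as the data set optimised it on its own).

Answer: a barrier of 69.1 kcal/mol in electronic energy at B3LYP-D3/TZVP in the gas phase (above the reactant as the data set optimised it on its own); a reaction energy of 7.0 kcal/mol in electronic energy at B3LYP-D3/TZVP in the gas phase (between the molecules of the two sides, each as the data set optimised it on its own).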